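The only bond to be made in `CC/[N:6]=[CH:1]/[CH:9]=[N+:8]=[N-:2]>>CC[n:6]1[cH:1][cH:9][n:8][n:2]1` is N6-N2, and no bond has to be broken. Every other change is a shift of bond order along the chain that links the two ends. Read from the left, the reactant carries an ethyl group on N6, and N6 is joined by a double bond to C1. C1 is joined by a single bond to C9, and C9 by a double bond to N8, so the chain continues into a diazo group. N8 bears a formal positive charge, the terminal N2 bears a formal negative charge, and C1 and C9 each bear one hydrogen. The five atoms N6, C1, C9, N8 and N2 thus make up an open chain whose two nitrogen ends have to meet. Once N6 and N2 are bonded, the chain is a ring. The product is a five-membered ring of two carbons and three nitrogens in a row, a triazole, with the ethyl group on one of the ring nitrogens. Drawn with localised bonds, N6-C1 and C9-N8 drop to single bonds and C1-C9 rises to a double bond. N6 then has three neighbours: the ethyl carbon, C1 and N2. No hydrogen moves, the ethyl group takes part in no bond change, and no atom enters or leaves, so reactant and product are isomers. The product as drawn carries no formal charges. All of these bond changes belong to the same step, and a single saddle point separates the open chain from the ring. No structure was relaxed in a solvent: each number there rests on single points at the gas-phase geometries and is set against the gas phase; energies are electronic, at B3LYP-D3(BJ)/def2-SVP, the barrier counted from the minimum at the reactant end of the path; 0.5 kcal/mol or less counts as about the same. For this ring closure the calculation gives a barrier of 7.7 kcal/mol in the gas phase. In the conductor-like model acetonitrile raises the barrier by 0.4 kcal/mol and toluene raises it by 0.3 kcal/mol: both count as about the same as in the gas phase. In SMD acetonitrile lowers the barrier by 0.2 kcal/mol and toluene lowers it by 0.5 kcal/mol: both count as about the same as in the gas phase. Between the conductor-like model and SMD the barrier differs most for toluene: by 0.8 kcal/mol, SMD's being the lower. Charges are IAO charges. The labelled atoms are the ethyl-bearing N6, C1 and C9 with their hydrogens, and N8 and N2 of the diazo group; at them N6-N2 forms, N6-C1 and C9-N8 drop to single bonds, C1-C9 rises to a double bond and the bond order of N8-N2 goes down. Signs aside, the labelled atoms bear 0.21 e less charge at the transition state than at the reactant end of the path. Of every 100 steps computed alike whose labelled atoms bear over 0.10 e less charge, signs aside, at the transition state, acetonitrile in the conductor-like model lowers the barrier in 31, leaves it about the same in 36 and raises it in 33: this step is one of the 36 with about the same barrier; in SMD acetonitrile leaves this step's barrier about the same.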